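`COC(=O)[CH:8]=[N+:4]=[N-:2].CC(C)N(C)[C:9]#[N:3]`

Five atoms make up the ring in which the bonds change: C8, N4 and N2 of a diazo unit, and C9 and N3 of a cyano group. The reaction as drawn is `COC(=O)[CH:8]=[N+:4]=[N-:2].CC(C)N(C)[C:9]#[N:3]>>COC(=O)[C@H:8]1[N:4]=[N:2][N:3]=[C:9]1N(C)C(C)C`. C8-C9 and N2-N3 form, and the ring closes at these two new bonds. In this reaction the diazo compound is `COC(=O)[CH:8]=[N+:4]=[N-:2]`, the methoxycarbonyl member of a pair, and its partner is `CC(C)N(C)[C:9]#[N:3]`. The ethyl member brings `CC[CH:8]=[N+:4]=[N-:2]` to the same partner. The one change is the group on C8, and C8 is an atom that takes on a new bond. N2-N3 lies one atom removed from C8, with N4 between C8 and N2. What does the change of group do to the barrier? What does it do to C8-C9, the new bond on the changed carbon, and what to N2-N3?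

For the energies, here the level is ωB97M-V/def2-TZVP//B3LYP-D3(BJ)/def2-SVP in the gas phase, energies are told in electronic energy and a barrier is measured from the separated molecules, save where something else is named. In the calculation, going from the ethyl member to the methoxycarbonyl member raises the barrier in electronic energy above the separated molecules at ωB97M-V/def2-TZVP//B3LYP-D3(BJ)/def2-SVP in the gas phase by 6.1 kcal/mol, from 19.3 kcal/mol to 25.4 kcal/mol.

The two transition states come next, bond by bond. For what follows, the bond orders are of Wiberg's kind, in the IAO basis, at B3LYP-D3(BJ)/def2-SVP. The group stands on C8. The bond to ask about next is C8-C9. The two members are about the same in the C8-C9 distance and the share of its change in bond order that C8-C9 has made, all at the transition state. The optimised structures have lengths of 2.07 Å for C8-C9 and 2.32 Å for N2-N3 at the transition state of the ethyl member and lengths of 2.07 Å for C8-C9 and 2.13 Å for N2-N3 at the transition state of the methoxycarbonyl member. Then N2-N3, on the other side of the ring: how far has it come in each member? The share of its change in bond order that N2-N3 has made at the transition state of the ethyl member, 23%, is smaller than that at the transition state of the methoxycarbonyl member, 30%. Within the ethyl member, at the transition state of the ethyl member, N2-N3 is less advanced than C8-C9. Along the path, the transition state is early in both members.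

The step ends in the ring products, `COC(=O)[C@H]1N=NN=C1N(C)C(C)C` for the methoxycarbonyl member and `CC[C@@H]1N=NN=C1N(C)C(C)C` for the ethyl member. Across the two ends of the step, the reaction energy in electronic energy between the separate, relaxed molecules of the two sides at ωB97M-V/def2-TZVP//B3LYP-D3(BJ)/def2-SVP in the gas phase for the ethyl member, -28.2 kcal/mol, is lower than that for the methoxycarbonyl member, -17.7 kcal/mol. The geometry calculation keeps its own count of the barriers: the barrier in electronic energy above the separated molecules at B3LYP-D3(BJ)/def2-SVP in the gas phase for the ethyl member, 16.1 kcal/mol, is lower than that for the methoxycarbonyl member, 20.9 kcal/mol.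

Does the N2-N3 distance at the transition state go along with the barrier here?

In this pair the lower barrier in electronic energy above the separated molecules at ωB97M-V/def2-TZVP//B3LYP-D3(BJ)/def2-SVP in the gas phase goes with the longer N2-N3 distance at the transition state.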